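`CC(C)/[CH:2]=[S+:3]/[O-:1].C[C:9](C(=O)C(F)(F)F)=[CH2:5]`

What does it do to this cycloaddition if the formyl group on C9 is replaced by a trifluoroacetyl group?

Let us begin with the drawings and go through them slowly. In both members `CC(C)/[CH:2]=[S+:3]/[O-:1]` is one partner. The other is an alkene: `[CH2:5]=[C:9](C)C(=O)C(F)(F)F` in the trifluoroacetyl member and `[CH2:5]=[C:9](C)C=O` in the formyl member. In that alkene, C9 carries a methyl group and the acyl group, while its other end, C5, is a plain methylene. On the first partner, C2 carries an isopropyl group and a hydrogen, S3 stands in the middle, and O1 is the far end.

Two bonds form, C2-C5 and O1-C9, and they close a ring of five atoms: C2, S3, O1, C9 and C5. C2-S3 and C5-C9 each drop to a single bond. The group that varies sits directly on C9, an atom that gains a bond. In the formyl member the carbonyl carbon on C9 bears a hydrogen; in the trifluoroacetyl member it bears a trifluoromethyl group.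

Before any number, the forecaster reasoned from the structures alone. The forecaster pictured the alkene as the acceptor of the pair. It reasoned that anything lowering the alkene's empty orbital would lower the barrier. It thought the trifluoroacetyl group would be a considerably better electron sink than formyl. The forecaster guessed that the trifluoroacetyl member would have the lower barrier, and it guessed a definite size for the gap.

Barriers are counted from the separated molecules; unless something else is named they are given in electronic energy, in the gas phase, at ωB97M-V/def2-TZVP//B3LYP-D3(BJ)/def2-SVP. The members are compared by their endo transition states, and the exo ones are left out. On the direction of the effect, the blind forecast that the trifluoroacetyl member would have the lower barrier holds: the barrier in electronic energy above the separated molecules at ωB97M-V/def2-TZVP//B3LYP-D3(BJ)/def2-SVP in the gas phase for the formyl member, 17.1 kcal/mol, is higher than that for the trifluoroacetyl member, 15.6 kcal/mol. The blind forecast of 2.5 kcal/mol for the gap by which the trifluoroacetyl member would lie below the other, both barriers taken in electronic energy above the separated molecules at ωB97M-V/def2-TZVP//B3LYP-D3(BJ)/def2-SVP in the gas phase, came out 1.0 kcal/mol too large, which counts as a hit. Going from the formyl member to the trifluoroacetyl member, the barrier in electronic energy above the separated molecules at ωB97M-V/def2-TZVP//B3LYP-D3(BJ)/def2-SVP in the gas phase of the trifluoroacetyl member lies 1.5 kcal/mol below that of the formyl member.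

Now look at the two transition states, one bond at a time. By bond order is meant the Wiberg bond order in the IAO basis, at B3LYP-D3(BJ)/def2-SVP. The varied group stands on C9, and the new bond at that atom is O1-C9. The other new bond is C2-C5, at the methylene end of the alkene. Set these two bonds against each other in each member. At the transition state of the trifluoroacetyl member, C2-C5 is further along than O1-C9. Likewise, at the transition state of the formyl member, C2-C5 is further along than O1-C9.

Next, compare the pair on how far each bond has come and how evenly the two move: the two members are about the same in the mean share of their change in bond order that the two forming bonds have made, the share of its change in bond order that C2-C5 has made, the share of its change in bond order that O1-C9 has made and the synchronicity, all at the transition state. As to the place on the path, the transition state is early in both members. Where the step ends, the reaction energy in electronic energy between the separate, relaxed molecules of the two sides at ωB97M-V/def2-TZVP//B3LYP-D3(BJ)/def2-SVP in the gas phase for the formyl member, -34.5 kcal/mol, and that for the trifluoroacetyl member, -34.0 kcal/mol, are about the same. For a last comparison, the barrier in electronic energy above the separated molecules at B3LYP-D3(BJ)/def2-SVP in the gas phase for the formyl member, 5.0 kcal/mol, is higher than that for the trifluoroacetyl member, 2.6 kcal/mol.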